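`C[C:3]#[N+:9][CH2-:4].C[C:8](C1CCC1)=[CH2:1]`

Two bonds to make, C3-C8 and C4-C1, and none to break outright, in `C[C:3]#[N+:9][CH2-:4].C[C:8](C1CCC1)=[CH2:1]>>C[C:3]1=[N:9][CH2:4][CH2:1][C@@:8]1(C)C1CCC1`. The step drawn here, read from left to right, is a 1,3-dipolar cycloaddition of a nitrile ylide to an alkene. On the ylide side, C3 carries a methyl group and is drawn triple-bonded to N9, which has the formal plus charge; N9 also carries C4, a methylene end with the formal minus charge. On the alkene side, C8 carries a methyl group and a cyclobutyl group, and C1 is a bare methylene end. Pairing to keep straight: C3-C8 joins the methyl-bearing end of the ylide to the alkene carbon with two substituents, while C4-C1 joins the two methylene ends. C8-C1 drops to a single bond. The ylide's triple bond is drawn as a double bond in the product, and both formal charges are gone. The product is a five-membered cyclic imine, with ring order C3, N9, C4, C1, C8. C8 ends up with four carbon neighbours (methyl, cyclobutyl, C3, C1) and is a stereocentre, drawn as one configuration. Every barrier here is an electronic energy at B3LYP-D3(BJ)/def2-SVP; every structure stays as optimised in the gas phase; a solvent model changes the energy alone; each barrier stands above the separated molecules. From the gas phase to a conductor-like polarizable continuum model of toluene this step's barrier goes from 5.1 kcal/mol to 6.2 kcal/mol; the shift with the change of medium is +1.1 kcal/mol. Taking the 166 counted steps of the class together, the barrier shifts by a median of +1.0 kcal/mol, in eight of ten steps by +0.5 kcal/mol to +1.5 kcal/mol; this step, itself counted, lies within that span. With a further step of the class in view, its barrier in the gas phase plus 1.0 kcal/mol stands for the one in the conductor-like model of toluene, the margin being 0.5 kcal/mol (so far does the span reach from its median); that margin is on the change of medium alone. With this step's own numbers the rule reads 5.1 kcal/mol plus 1.0 kcal/mol, or 6.1 kcal/mol; computed in the conductor-like model of toluene, the barrier is 6.2 kcal/mol; the two lie 0.1 kcal/mol apart, inside the margin; had nothing been added, 1.1 kcal/mol would lie between the two.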